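How far along its path does the saddle point of this step lie, and where does that stand among the steps of its class?

Let us begin at the reactant end of the path, before any bond has started to change, with the reaction as drawn: `CC(C)(C)/[C:6]([CH:5]=[CH2:7])=[CH:8]/[C:2](C)=[C:1]=O>>CC(C)(C)[C:6]1=[CH:5][CH2:7][C:1](=O)[C:2](C)=[CH:8]1`. The step drawn here, read from left to right, is a six-electron ring closure of a dienylketene to a cyclohexa-2,4-dienone.

Take the reactant atom by atom. It is an open chain of six carbons with an oxygen at one end. At that end stands the ketene unit: C1 holds the oxygen by a double bond and is doubly bonded to C2 as well. C2 bears a methyl group and is singly bonded to C8. C8 carries one hydrogen and is doubly bonded to C6. C6 bears a tert-butyl group and is singly bonded to C5. C5 carries one hydrogen and is doubly bonded to C7, and C7, with two hydrogens, is the methylene end of the chain. Three double bonds of the carbon chain, C1-C2, C8-C6 and C5-C7, alternate with single bonds, and the two ends of the chain are C1 and C7.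

Now the product. It is a ring of six carbons: C1, C2, C8, C6, C5 and C7. C1 is a ring ketone carbon, still holding its oxygen by a double bond. C2 keeps its methyl group, C6 keeps its tert-butyl group, and C7 is a methylene group of the ring, between C5 and C1.

Which bonds change? One bond forms: C1-C7, and it closes the ring. None breaks. Five others change order. C1-C2 drops to a single bond, C8-C6 drops to a single bond, and C5-C7 drops to a single bond. C2-C8 rises to a double bond, and C6-C5 rises to a double bond.

What do the reacting atoms bear? C1, at one end of the new bond, bears the oxygen, and the methyl group stands on its neighbour C2. C7, at the other end, bears two hydrogens. Its neighbour C5 bears one hydrogen, and the tert-butyl group stands on C6, next along the chain. C8, between C2 and C6, bears one hydrogen.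

Counted from the minimum at the reactant end of the path, the energies are electronic, at B3LYP-D3(BJ)/def2-SVP in the gas phase; how far a bond has come is measured by the share made of its change in Wiberg bond order from end to end of the path. 6.4 kcal/mol is the barrier, -35.6 kcal/mol the reaction energy. At the saddle point C1-C7 measures 2.21 Å (bond order 0.27). The forming bond has come 26% of its way at the saddle point; the 138 steps of its class computed alike show a median of 27%, eight of ten between 25% and 29%: this step lies at the lower edge of that span, within a point of its end. Up to a reaction energy of -29.2 kcal/mol, their median, these steps make up the more downhill half, with saddle points at a median of 25%; the other half at 28%: in this class the bonds have come less far at the saddle points of the more downhill steps; this step is of the more downhill half. Three classes computed alike, in the order of their median reaction energies, each with that median and with the median of how far the bonds have come at its saddle points: 168 steps of the kind a 1,3-dipolar cycloaddition of a nitrile ylide to an alkene: -61.8 kcal/mol, 23%; this step's own class, 138 steps: -29.2 kcal/mol, 27%; 36 steps of the kind a [2+2] cycloreversion of a beta-lactam to an alkene and an isocyanate: +13.8 kcal/mol, 66%. Within 2 points of the median of this step's class: there lie eight of ten or more of its steps, and so much a next step of the class has to allow for; less far the more downhill that next step is. At the more reliable ωB97M-V/def2-TZVP the median reaction energy for the 1,3-dipolar cycloaddition of a nitrile ylide to an alkene would be about -70 kcal/mol in place of -61.8 kcal/mol.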